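At the reactant end of the path, before any bond has started to change, the atoms stand as on the left of this reaction: `CCC(=O)[N-:4][N+:3](C)=[CH2:2].Br[C:5]#[CH:7]>>CCC(=O)[N:4]1[N:3](C)[CH2:2][C:5](Br)=[CH:7]1`. The step drawn here, read from left to right, is a 1,3-dipolar cycloaddition of an azomethine imine to an alkyne.

The azomethine imine `CCC(=O)[N-:4][N+:3](C)=[CH2:2]` offers an open chain of three reacting atoms: C2, N3 and N4. C2 is a methylene end, with two hydrogens and a double bond to N3. N3 carries a methyl group and the formal positive charge. N4 carries the formal negative charge and one substituent, a propanoyl group, whose carbonyl carbon stands directly on this nitrogen. The alkyne `Br[C:5]#[CH:7]` offers two reacting atoms, C5 and C7, joined by a triple bond. C5 bears bromine, and C7 bears one hydrogen.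

Reading across the arrow, two bonds form. C2-C5 is a new bond between the methylene end and the bromine-bearing carbon. N4-C7 is a new bond between the acylated nitrogen and the hydrogen-bearing carbon. C2-N3 drops to a single bond. C5-C7 is a triple bond on the left and a double bond on the right. The remaining bonds appear on the right as they are drawn on the left: the nitrogen-nitrogen bond, the carbon-bromine bond, the carbonyl group and the methyl group on N3. No atom leaves the molecule, and the two reactants become one product.

The count of neighbours follows the same atoms. C2 has three neighbours on the left and four on the right. N4 goes from two neighbours to three, and C5 and C7 each go from two to three. N3 has three neighbours on both sides.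

The product `CCC(=O)[N:4]1[N:3](C)[CH2:2][C:5](Br)=[CH:7]1` carries no formal charge and contains a five-membered ring. Going round that ring from the acylated nitrogen, the atoms run N4, N3, C2, C5, C7 and back to N4. N4 keeps its propanoyl group and now has C7 as a neighbour. N3 keeps its methyl group and has three single bonds. C2 is a methylene group between N3 and C5, with its two hydrogens. C5 keeps its bromine and C7 keeps its hydrogen, and these two atoms are the doubly bonded carbons of the ring.

At B3LYP-D3(BJ)/def2-SVP in the gas phase: electronic energies, counted from the complex of the two partners; a bond's progress is the share made of its change in Wiberg bond order between the path's two ends. 10.5 kcal/mol up to the saddle point, -64.4 kcal/mol from end to end of the path. At the saddle point C2-C5 measures 2.33 Å (bond order 0.25) and N4-C7 measures 2.33 Å (bond order 0.23). 22%: so far, on the mean, the two forming bonds have come at the saddle point; over 57 steps of the class, computed alike, the median is 24%, and the middle eight tenths run from 23% to 26%: this step lies at the lower edge of that span, within a point of its end. Cut in two at their median reaction energy, -58.7 kcal/mol, these steps stand so: the more downhill half has its saddle points at a median of 24%, the other half at 25%: within a point of each other: in this class the two halves do not part; this step is of the more downhill half. Beside two other classes computed alike, from the most downhill on, each with its median reaction energy and the median of how far the bonds have come at its saddle points: this step's own class, 57 steps: -58.7 kcal/mol, 24%; 174 steps of the kind a 6 pi electrocyclic ring closure: -22.7 kcal/mol, 40%; 152 steps of the kind a [1,5]-sigmatropic shift of a silyl group around a cyclopentadiene ring: +1.4 kcal/mol, 51%. Eight of ten or more of the steps of this step's class keep within 2 points of its median; allow for as much on a next step of the class.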